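Student: What has to happen to the bonds in `C=[CH:8][C:1](C)(C)[C:5](=O)[OH:2]>>C[C:1](C)=[C:5]=O.C=[CH:8][OH:2]`, and how high is the barrier of that step?

Tutor: One bond has to be made, C8-O2, and two have to be broken, C1-C8 and C5-O2. In this step, as in every member of its class, a carbon-oxygen bond forms, a carbon-carbon bond breaks, a carbon-oxygen bond breaks and a carbon-carbon single bond becomes a double bond; the members are steps that start from one molecule, all from two public data sets and recomputed here. The class takes in which changing bonds share an atom and leaves out all else in a structure; in size the members go up to 10 non-hydrogen atoms. Start with the reactant, a single molecule and a carboxylic acid. Its carboxyl carbon, C5, bears a carbonyl oxygen and the hydroxyl oxygen O2, and O2 carries the acid's hydrogen. C5 is bonded to C1, a carbon with four carbon neighbours: C5, two methyl groups and C8. C8 is the inner carbon of a vinyl group, with one hydrogen and a double bond to a terminal methylene. At the saddle point, C1, C5, O2 and C8 form a ring of four atoms. Two molecules result from the step. One is dimethylketene, where C1-C5 rises to a double bond: C1 now bears the two methyl groups and C5, and C5 bears two double bonds, one to C1 and one to the carbonyl oxygen. The other is vinyl alcohol, where the new C8-O2 bond gives C8 the hydroxyl oxygen as its neighbour in place of C1.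

Measured from the minimum at the reactant end of the path, the two barriers share one level, B3LYP-D3(BJ)/def2-SVP, which also gave geometries and harmonic frequencies; the gas counts as ideal, 1 atm, 298.15 K; in this class one molecule passes through the saddle point. To reach a free energy of activation the electronic barrier is corrected for zero-point energy, for thermal enthalpy and, through minus the temperature times its change, for entropy. This step's barrier: 95.3 kcal/mol in electronic energy, 91.9 kcal/mol in free energy; the correction is -3.4 kcal/mol. Four in five of 325 counted steps of the class show a correction from -4.6 kcal/mol to -1.5 kcal/mol, median -2.8 kcal/mol; this step's correction lies inside that range. On a further step of the class take 2.8 kcal/mol off the electronic barrier and keep a margin of 1.8 kcal/mol: that held in at least four of five counted steps. 95.3 kcal/mol less 2.8 kcal/mol leaves 92.5 kcal/mol; computed: 91.9 kcal/mol; the gap, 0.6 kcal/mol, lies inside the margin.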